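`CO[C:9]1=[CH:5][O:6][C:3]1(C)C>>CO[C:9]([CH:5]=[O:6])=[C:3](C)C`

`C[C:3]1(C)[O:6][CH:5]=[C:9]1F>>C[C:3](C)=[C:9](F)[CH:5]=[O:6]`

Taken from left to right as drawn, the one reaction is a four-electron ring opening of a 2H-oxete and so is the other.

One change separates the two structures: the methoxy member has a methoxy group on C9, and the fluoro member has a fluorine atom there. On the left-hand side of each reaction stands a four-membered ring of one oxygen and three carbons. Its atoms run C9, C5, O6, C3 and back to C9, with the double bond between C9 and C5. On the right-hand side the ring is open: a chain with an aldehyde at one end and a carbon-carbon double bond next to it. In both members O6-C3 breaks, C5-C9 drops to a single bond, C9-C3 rises to a double bond and O6-C5 rises to a double bond. On each side the changed group sits directly on C9, one of the atoms whose bonds change, and C9 is bonded to both C5 and C3.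

Only the kind of energy changes; level and medium stay B3LYP-D3(BJ)/def2-SVP and the gas phase; structures are not part of the comparison: reactants and products are those of B3LYP-D3(BJ)/def2-SVP, and so are the harmonic frequencies; which member has the lower, that is the more negative, reaction energy is said only for differences above 1.0 kcal/mol; right-hand side less left-hand side, taken between the reactant and the product, each at its lowest located minimum: that is either member's reaction energy; the conditions behind a free energy are an ideal gas at 1 atm for each molecule, and 298.15 K.

For the reaction energy in electronic energy the calculation returns -26.2 kcal/mol for the methoxy member and -32.5 kcal/mol for the fluoro member; the fluoro member's reaction energy is the lower of the two, by 6.3 kcal/mol.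

In free energy, -28.3 kcal/mol is computed as the reaction energy of the methoxy member, -34.3 kcal/mol as that of the fluoro member: the fluoro member is lower in reaction energy by 6.0 kcal/mol.

On paper, the fluoro member's reaction forwards and the methoxy member's backwards add up to an exchange, whose energy is the fluoro member's reaction energy less the methoxy member's.

Between electronic energy and free energy the shifts in reaction energy are -2.1 kcal/mol for the methoxy member, -1.8 kcal/mol for the fluoro member; the difference was -6.3 kcal/mol and becomes -6.0 kcal/mol: a change of 0.3 kcal/mol.

The count for this class covers 368 pairs built from 264 reactions: the median sizes are 1.4 kcal/mol for the shift of a reaction energy and 0.4 kcal/mol for the change of a difference; in eight pairs out of ten the change stays at 0.7 kcal/mol or less; for the 303 pairs that can be ranked in electronic energy, the ranking in free energy is the same in 290, reversed in none and too close to call in 13; this pair was itself counted.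

On a further pair from this class, take the difference in free energy to be its value in electronic energy: within 0.7 kcal/mol of that value eight times out of ten; the lower member stays the lower in 290 of 303 pairs that can be ranked; for a single reaction energy the median shift is 1.4 kcal/mol, two times the difference's 0.4 kcal/mol or more; the accuracy of the harmonic treatment is not what these counts test.

For this pair the rule is off by 0.3 kcal/mol, a miss within the 0.7 kcal/mol that covers eight pairs in ten; the ranking is the same both times: the fluoro member lies lower in electronic energy and in free energy.

How often such an estimate holds was counted on some computed cases of the class; for further cases it may hold less often.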